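What can be read off the structures as drawn begins with the one substituent in `O=[N+]([O-])/[C:2](=[CH:8]/[CH:7]=[CH2:4])[CH:9]=[CH2:3]>>O=[N+]([O-])[C:2]1=[CH:9][CH2:3][CH2:4][CH:7]=[CH:8]1`: a nitro group, its nitrogen formally positive and one of its oxygens formally negative, bonded through nitrogen to C2. The reactant is an open-chain triene bearing that group, and its six chain carbons run in the order C3, C9, C2, C8, C7, C4. As drawn, the double bond C8-C2 carries the nitro group opposite C7, which places C9 and C7 on one side of it. The step drawn here, read from left to right, is a 6 pi electrocyclic ring closure.

Take the reacting atoms in turn. The two chain ends, C3 and C4, are methylene ends: each carries two hydrogens and has one carbon neighbour, C9 in the case of C3 and C7 in the case of C4. C9 and C7 each bear one hydrogen, and so does C8. C2 carries the nitro group and no hydrogen. It is bonded to C9 on one side and to C8 on the other, and it stands at an inner position of the chain. Counted along the chain, the carbon with the nitro group lies two bonds from C3 and three bonds from C4, so the two ends of the triene are inequivalent as drawn.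

One new bond forms in this step: C4-C3 closes between the two methylene ends, and a ring results. The three double bonds of the triene give way in the drawn structures. C9-C3 drops to a single bond, C8-C2 drops to a single bond, and C4-C7 drops to a single bond. Two of the former single bonds of the chain change as well: C2-C9 rises to a double bond, and C7-C8 rises to a double bond.

The product is a cyclohexadiene with a six-membered ring made of C2, C9, C3, C4, C7 and C8. C3 and C4 are now neighbouring methylene groups, each still with its two hydrogens. The nitro group stays on C2, which is now doubly bonded to C9 and singly bonded to C8. The two drawn molecules are isomers: every hydrogen and the nitro group keep their carbons.

How far a bond has come means the share that it has made of its change in Wiberg bond order between the path's two ends; energies are electronic, at B3LYP-D3(BJ)/def2-SVP, in the gas phase, counted from the minimum at the reactant end of the path. 18.4 kcal/mol up to the saddle point, -26.2 kcal/mol from end to end of the path. The saddle point in numbers: C4-C3 2.28 Å (bond order 0.41). There the forming bond has come 40% of its way; in its class, 174 steps computed alike, the median is 40% and eight of ten lie between 37% and 41%: this step lies at that median. Of these steps the half with a reaction energy of -22.7 kcal/mol or under has its saddle points at a median of 41%, the other half at 39%: in this class the two halves do not part clearly; this step is of the more downhill half. Three classes computed alike, in the order of their median reaction energies, each with that median and with the median of how far the bonds have come at its saddle points: an allylboration of an aldehyde, 67 steps: -36.4 kcal/mol, 38%; this step's class, 174 steps: -22.7 kcal/mol, 40%; a cheletropic loss of sulfur dioxide from a 3-sulfolene to a diene, 408 steps: +1.1 kcal/mol, 54%. At the more reliable ωB97M-V/def2-TZVP the median reaction energy for the cheletropic loss of sulfur dioxide from a 3-sulfolene to a diene would be about +14 kcal/mol in place of +1.1 kcal/mol.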